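`FC(F)(F)c1cccc[n:5]1.FC(F)(F)[C:8](=[O:1])[O:3][OH:7]`

Good morning, everyone: two bonds have to be made here and two have to be broken, N5-O7 and H7-O1 on the making side, O7-H7 and O7-O3 on the breaking side, and you can find all four in the reaction as drawn: `FC(F)(F)c1cccc[n:5]1.FC(F)(F)[C:8](=[O:1])[O:3][OH:7]>>FC(F)(F)c1cccc[n+:5]1[O-:7].FC(F)(F)[C:8]([OH:1])=[O:3]`. As drawn, from left to right, this step is an oxidation of a pyridine at nitrogen to its N-oxide by a peracid.

Let us read the drawing slowly, atom by atom. On the left you have the pyridine, with its ring nitrogen N5 and a trifluoromethyl group on the ring carbon next to N5. Beside it stands the peracid, where the chain runs from C8 through O3 to O7, and O7 carries H7. C8 also holds O1 by a double bond, and it carries a trifluoromethyl group of its own. Now go to the right-hand side. O7 sits on N5 as the new oxide oxygen. The former H7 sits on O1. C8-O1 drops to a single bond, and O3-C8 rises to a double bond. So O7 has moved from O3 to N5, and H7 has moved from O7 to O1. Two atoms change partners, and both need your attention.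

Three things are open for you now: where the transition state lies, how high it stands, and in what order the four bonds change. You need two conventions for the walk along the path. Unless something else is named, an energy here is an electronic energy at B3LYP-D3(BJ)/def2-SVP in the gas phase and a barrier is counted from the complex of the two partners. By bond order is meant the Wiberg bond order in the IAO basis, by charge the IAO charge.

Put your finger on O7 and look at its links to N5 and O3: 24% into the stretch of the path in which the bonds change, the electronic energy at B3LYP-D3(BJ)/def2-SVP in the gas phase stands at 22.2 kcal/mol above the complex of the two partners; N5-O7 is 1.96 Å long (bond order 0.30), H7-O1 is 1.71 Å long (0.11), O7-H7 is 1.00 Å long (0.73), O7-O3 is 1.72 Å long (0.63).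

Where does the transition state lie? The transition state comes at 42% of the stretch of the path in which the bonds change. And how high does it stand? You are looking at a barrier of 24.1 kcal/mol at B3LYP-D3(BJ)/def2-SVP in the gas phase, in electronic energy, above the complex of the two partners. Right beside it stands a barrier of 29.7 kcal/mol at ωB97M-V/def2-TZVP//B3LYP-D3(BJ)/def2-SVP in the gas phase, in electronic energy, above the complex of the two partners. How far have the bonds come at that saddle point? Judged by how far the bond changes have come at the transition state, 28% on average (under 40% early, over 60% late), the transition state is early; the per cent of the stretch says where it lies on the way, which is another measure.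

Do the bonds change together or one after the other? Along the path N5-O7 lags behind O7-O3, and along the path N5-O7 changes before O7-H7. What about the two bonds at H7? Along the path H7-O1 and O7-H7 change together. Along the path the bonds change in one stage.

Now put your finger on H7 and look at O7-H7 and H7-O1: 100% into the stretch of the path in which the bonds change, the electronic energy at B3LYP-D3(BJ)/def2-SVP in the gas phase stands at 8.3 kcal/mol below the complex of the two partners; N5-O7 is 1.34 Å long (bond order 1.16), H7-O1 is 1.05 Å long (0.65), O7-H7 is 1.54 Å long (0.19), O7-O3 is 2.34 Å long (0.02). At 100% of that stretch the path is not yet at its end: the energy there lies 16.2 kcal/mol above the minimum at the product end of the path. For the whole step the calculation finds a -24.5 kcal/mol reaction energy at B3LYP-D3(BJ)/def2-SVP in the gas phase, in electronic energy, between the minima at the two ends of the path.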